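Notes to self on the ring opening of `CC1(NC=O)CCN1` to `[H]/N=C(/C)NCCC=O`.

On seeing the structures, the forecaster thought of a formyl group shifting from nitrogen to carbon inside a closed array of four atoms. The labelled reaction is `C[C:9]1([NH:7][CH:8]=O)NC[CH2:5]1>>[H]/[N:7]=[C:9](/C)NC[CH2:5][CH:8]=O`. Reading it off the drawing: C9 is the ring carbon that carries the methyl group, the ring nitrogen and the formylamino nitrogen N7. C5 is the ring methylene next to it, and C8 is the formyl carbon on N7. C5-C9 breaks, which opens the four-membered ring. C8-N7 breaks, and C5-C8 forms, so the formyl group ends up on the old ring methylene as an aldehyde. C9-N7 rises to a double bond.

The forecaster reasoned that a shift of this kind should be intrinsically unfavourable, because the orbitals of the migrating carbon and of the two termini would overlap poorly in so small a cycle. It expected the opening of the small ring to take something off the cost. The forecaster argued that the lone pair on N7 would feed the growing double bond to C9, and that the ring nitrogen and the methyl group should stabilise positive character at C9. Against that, it expected a price for giving up the amide conjugation as C8-N7 stretches. Weighing these, the forecaster concluded that the barrier should be high, yet somewhat below that of an unassisted acyl shift.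

For the geometry, the forecaster pictured the ring bond C5-C9 stretched to an intermediate length. It expected the new bond C5-C8 to be a little longer than that, since it thought bond making would trail cleavage when the attacked carbon is a carbonyl carbon. With both partial bonds at intermediate lengths and the amide bond only partly broken, the forecaster judged that the saddle point should lie in the middle of the path.

Now the calculation, geometry to start with. The reacting atoms form a ring of four atoms at the saddle point, and the optimised structure carries a single imaginary frequency of 690i cm-1. The ring bond starts with C5-C9 at 1.56 Å at the reactant end of the path, and the saddle point has C5-C9 at 2.19 Å at the transition state. On this distance, the forecast of 2.05 Å for C5-C9 was 0.14 Å too short, which counts as a hit. The bond to the formyl carbon comes next: the optimised saddle point shows C5-C8 at 2.03 Å, on its way to C5-C8 at 1.51 Å at the product end of the path. The blind forecast of 2.15 Å for C5-C8 at the transition state was 0.12 Å too long, which counts as a hit. Setting the two side by side, C5-C9 at the transition state, 2.19 Å, is longer than C5-C8, 2.03 Å. The forecaster's guess that C5-C8 would be the longer of the two does not hold. The amide bond goes from C8-N7 at 1.36 Å at the reactant end of the path to C8-N7 at 1.58 Å at the transition state.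

For the energy I need the convention: energies are given in electronic energy at M06-2X/def2-TZVP//B3LYP-D3(BJ)/def2-SVP in the gas phase, unless something else is named, and a barrier is counted from the minimum at the reactant end of the path. The climb comes out as a barrier of 75.2 kcal/mol in electronic energy above the minimum at the reactant end of the path at M06-2X/def2-TZVP//B3LYP-D3(BJ)/def2-SVP in the gas phase. Concerning that height, the blind forecast of 48.0 kcal/mol for the barrier in electronic energy above the minimum at the reactant end of the path at M06-2X/def2-TZVP//B3LYP-D3(BJ)/def2-SVP in the gas phase was 27.2 kcal/mol too low. The two ends of the path are separated by a -4.8 kcal/mol reaction energy in electronic energy between the minima at the two ends of the path at M06-2X/def2-TZVP//B3LYP-D3(BJ)/def2-SVP in the gas phase.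

What remains is how far along the bonds are. A word on definitions: charges are IAO charges and bond orders are Wiberg bond orders in the IAO basis, at B3LYP-D3(BJ)/def2-SVP. For the ring bond, C5-C9 stands at 71% of its change in bond order at the transition state. For the new bond, C5-C8 stands at 47% of its change in bond order, and for the amide bond, C8-N7 stands at 39% of its change in bond order. The calculation also finds a bond order of 1.13 for C9-N7. At the transition state, C8-N7 is less advanced than C5-C9. Over the set, the three forming and breaking bonds have made 52% of their change in bond order on average at the transition state, with a synchronicity of 0.82 at the transition state. The path has a single stage. As to where the saddle point lies, the blind forecast that the transition state would be central holds: this is a central transition state.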